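`OC[c:5]1nc[cH:8][n:9][n:1]1.Clc1ccc(C[C:7]#[CH:2])cc1`

You have to make C5-C2 and C8-C7 and break C5-N1 and N9-C8 in this reaction: `OC[c:5]1nc[cH:8][n:9][n:1]1.Clc1ccc(C[C:7]#[CH:2])cc1>>OC[c:5]1nc[cH:8][c:7](Cc2ccc(Cl)cc2)[cH:2]1.[N:9]#[N:1]`. The step drawn here, read from left to right, is a Diels-Alder reaction of a triazine or pyridazine with an alkyne in which dinitrogen leaves in the same kinetic step. From the saddle point the path followed at this level leads down to the aromatic ring and dinitrogen; at the bicyclic adduct's geometry, far below the saddle point, it crosses a nearly flat shelf, falling only a little, without stopping at a minimum: on this path cycloaddition and loss of dinitrogen are one step. What are the two molecules? One of them, `OC[c:5]1nc[cH:8][n:9][n:1]1`, is a triazine: a six-membered ring of three nitrogens and three carbons. Walk round it from C5, which bears a hydroxymethyl group. Next comes a ring nitrogen with no label, then a ring carbon with no label and one hydrogen, then C8 with one hydrogen, then N9, then N1, which closes the ring onto C5. C5 and C8 stand opposite each other across the ring, and the two neighbouring nitrogens N1 and N9 lie on one side between them. The other molecule, `[CH:2]#[C:7]Cc1ccc(Cl)cc1`, is a terminal alkyne. C2 bears a hydrogen, C7 bears a methylene group, and that methylene group links it to a benzene ring with chlorine in the para position. C2-C7 is the triple bond. What is new in the product `OC[c:5]1[cH:2][c:7](Cc2ccc(Cl)cc2)[cH:8]cn1`? It has a pyridine ring, and C2 and C7 are now ring atoms in it, between C5 and C8. The unlabelled nitrogen is the one ring nitrogen. And what becomes of N1 and N9? They leave as `N#N`, a molecule of dinitrogen held by a triple bond. Geometries from B3LYP-D3(BJ)/def2-SVP; on them electronic energies in the gas phase, barriers from the separated molecules. This step's barrier reads 26.8 kcal/mol at B3LYP/def2-SVP and 15.3 kcal/mol at B3LYP-D3(BJ)/def2-SVP, a move by -11.5 kcal/mol. Computed alike, 296 steps of its class show a median move of -10.0 kcal/mol; the middle eight tenths reach from -11.9 kcal/mol to -8.5 kcal/mol: this step lies inside that span. For a next step of this class computed alike, add the class's median to its barrier at B3LYP/def2-SVP and allow 1.9 kcal/mol either way for the barrier at B3LYP-D3(BJ)/def2-SVP: eight of ten or more of the steps counted came within the allowance. With nothing added this step's barriers at B3LYP/def2-SVP and at B3LYP-D3(BJ)/def2-SVP lie 11.5 kcal/mol apart; the median puts the sum at 16.8 kcal/mol, a distance of 1.5 kcal/mol: within the allowance. The 296 steps counted include this step.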